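`C/[N:3]=[N+:5](\C)[N-:9]c1ccccc1F.Cl[C:7]#[CH:1]`

Start with the ring of atoms where the bonds change: at the saddle point the reacting atoms form a ring of five, N3, N5 and N9 from one molecule, C1 and C7 from the other. Drawn out, left to right: `C/[N:3]=[N+:5](\C)[N-:9]c1ccccc1F.Cl[C:7]#[CH:1]>>C[N:3]1[N:5](C)[N:9](c2ccccc2F)[CH:1]=[C:7]1Cl`. As drawn, from left to right, this step is a 1,3-dipolar cycloaddition of an azimine to an alkyne.

Go through the left side atom by atom. N3, N5 and N9 are a chain of three nitrogens. N3 carries a methyl group and is drawn with a double bond to N5. N5 carries a methyl group of its own and the formal plus charge. N9 carries the formal minus charge and a phenyl ring, and that ring has a fluorine on the carbon next to the one attached to N9. So the ends of the chain are N3 and N9, with N5 in the middle. The alkyne is a small molecule: C7 carries a chlorine, C1 carries a hydrogen, and a triple bond joins them.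

Now the changes, as drawn. Two bonds form: N3-C7 and N9-C1. Every atom on the left turns up on the right, and nothing leaves. N3-N5 drops to a single bond. C7-C1 is drawn triple on the left and double on the right. N5-N9 is drawn single on both sides, while the formal charges on N5 and N9 are gone from the product. The product is neutral and holds a five-membered ring of three nitrogens in a row and two carbons.

What stands at the new bonds? N3-C7 joins the nitrogen with a methyl group to the carbon with the chlorine. N9-C1 joins the nitrogen with the fluorinated phenyl ring to the carbon with the hydrogen. The chlorine stands directly on a reacting atom, and so do both methyl groups and the phenyl ring. The fluorine stands on the phenyl ring, away from the reacting atoms. N5 keeps its methyl group and takes part in neither new bond. The question for these notes: how far along its path does the saddle point of this step lie, and where does that put the step among its like?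

At B3LYP-D3(BJ)/def2-SVP in the gas phase: electronic energies, counted from the complex of the two partners; a bond's progress is the share made of its change in Wiberg bond order between the path's two ends. The step has a barrier of 14.5 kcal/mol and a reaction energy of -56.4 kcal/mol. At the saddle point N3-C7 measures 2.15 Å (bond order 0.32) and N9-C1 measures 2.18 Å (bond order 0.32). 30%: so far, on the mean, the two forming bonds have come at the saddle point; over 158 steps of the class, computed alike, the median is 30%, and the middle eight tenths run from 28% to 32%: this step lies inside that span. These steps split at their median reaction energy, -51.5 kcal/mol: the more downhill half has its saddle points at a median of 29%, the other half at 30%: within a point of each other: in this class the two halves do not part; this step is of the more downhill half. Its class beside two others computed alike, in the order of their median reaction energies; each gives that median and the median of how far the bonds have come at the saddle points: this step's own class, 158 steps: -51.5 kcal/mol, 30%; 53 steps of the kind a [2+2] cycloaddition of a ketene with an alkene to a cyclobutanone: -28.4 kcal/mol, 41%; 408 steps of the kind a cheletropic loss of sulfur dioxide from a 3-sulfolene to a diene: +1.1 kcal/mol, 54%. Eight of ten or more of the steps of this step's class keep within 2 points of its median; allow for as much on a next step of the class. At the more reliable ωB97M-V/def2-TZVP the median reaction energy for the cheletropic loss of sulfur dioxide from a 3-sulfolene to a diene would be about +14 kcal/mol in place of +1.1 kcal/mol.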